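In `CCC/[CH:5]=[CH:9]/[CH2:6][B:1](C)C>>CCC[C@@H:5]([CH:9]=[CH2:6])[B:1](C)C`, a propyl chain and one hydrogen sit on C5, one hydrogen sits on C9, two hydrogens sit on C6, and two methyl groups sit on B1. As drawn, from left to right, this step is a 1,3-borotropic shift of an allylboron compound. The reactant is an open chain: C5 and C9 share a double bond, drawn trans, and C6 links C9 to B1, which has three carbons bonded to it. The product is again an allylboron compound, now with a terminal alkene. The B1-C5 bond is new on the product side, and the B1-C6 bond is gone. Boron passes from C6 to C5. C6-C9 rises to a double bond, and C9-C5 drops to a single bond. In the product, C5 bears four different groups, namely hydrogen, the propyl chain, the vinyl group and boron, and it is drawn with a defined configuration. All energies are electronic energies in the gas phase; reaction energies are differences between the reactant and the product, each at its lowest located minimum; both levels are run on one set of geometries, from B3LYP-D3(BJ)/def2-SVP. This step's reaction energy reads 4.8 kcal/mol at B3LYP/def2-SVP and 3.1 kcal/mol at B3LYP-D3(BJ)/def2-SVP; the shift is -1.7 kcal/mol. In this class, with 211 steps counted, the shift has a median of -1.9 kcal/mol, eight of ten from -2.9 kcal/mol to -0.8 kcal/mol; this step, one of those counted, lies inside that span. As to a further step of the class, its reaction energy at B3LYP/def2-SVP less 1.9 kcal/mol stands for the one at B3LYP-D3(BJ)/def2-SVP, give or take 1.1 kcal/mol, as far as that span reaches from the median; it is the shift's spread that the margin measures: how near either level comes to the true value is another matter. Worked on this step, 4.8 kcal/mol less 1.9 kcal/mol makes 2.9 kcal/mol; the calculation at B3LYP-D3(BJ)/def2-SVP has 3.1 kcal/mol; the difference, 0.2 kcal/mol, is inside the margin.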